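The atoms and their bonds stay the same on both sides of this step: the chain, the ring and the amide link all keep their partners, and only the way they face each other is at stake. You asked what moves in this molecule, and the drawing holds the answer: `CCCC[CH2:3][C:1](=[O:5])[NH:6][c:2]1cc(-c2ccccc2)c(-c2ccccc2)nn1`. The step is a rotation around the carbon-nitrogen bond of an N-aryl amide. Walk along that bond. C1 is the carbonyl carbon; it carries O5, the carbonyl oxygen, and C3, the head of a pentyl chain. N6 carries H6, the amide hydrogen, and C2, a carbon of a pyridazine ring. The ring nitrogens sit side by side, and a phenyl group stands on each of the neighbouring carbons at the far end of the ring. The phenyl groups sit away from the turning bond. Behind the coordinates and energies stands OrbMol v2 (a neural network potential).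

The drawing gives the bonds and leaves the motion open, and a few questions follow. Which neighbour of N6 stands on the side of O5 at each end? How do C2 and H6 stand at the top? Does N6 stay planar there? What happens to the turning bond itself? Do the other bonds at C1 answer the turn? Does the ring sit still? What does the trip cost?

Begin with the ends. The side of O5 is held by C2 before the turn and by H6 after the turn. Now follow the torsions through the three points. At the transition state the torsion angle O5-C1-N6-H6 comes to 82°; it is about 180° before the turn and about 5° after the turn. Before the turn the torsion angle O5-C1-N6-C2 is about 0°, at the transition state -54°, after the turn about -165°. At the transition state C2 and H6 straddle the carbonyl plane and lean toward O5. Now take the bond lengths. Before the turn C1-N6 is 1.37 Å, at the transition state 1.46 Å, after the turn 1.39 Å. N6 has its own reading. The angle sum at N6 reads about 345° in the transition state, against 360° before the turn and 359° after the turn. The potential was trained to match ωB97M-V/def2-TZVPD. C1 carries the remaining readings. C1-C3 moves from 1.52 Å through 1.50 Å in the transition structure to 1.51 Å; C1-O5 moves from 1.21 Å through 1.20 Å at the saddle point to 1.21 Å. The ring answers your other question. A turn about N6-C2 comes with the motion.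

That leaves the cost. The scale is gas-phase electronic energy, from the starting minimum. The profile opens with a climb of 17.1 kcal/mol to the saddle point. A single initial conformer lies behind the barrier. The end lies 5.3 kcal/mol above the start. The profile closes with a return barrier of 11.8 kcal/mol. Just one of the two ways over the top was computed.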